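`CC[S+:1]([CH2:7][CH3:3])[CH-:6]c1cc(F)cc(F)c1`

The sulfur S1 of `CC[S+:1]([CH-:6]c1cc(F)cc(F)c1)[CH2:7][CH3:3]` carries a positive formal charge and three carbon substituents: two ethyl groups and C6. C6 bears one hydrogen, a negative formal charge and a phenyl ring with fluorine at both meta positions. One ethyl group is the reacting one: its methylene carbon C7 is bonded to S1, and its methyl carbon C3 carries three hydrogens, H3 among them. The reaction as drawn is `CC[S+:1]([CH2:7][CH3:3])[CH-:6]c1cc(F)cc(F)c1>>[CH2:3]=[CH2:7].CC[S:1][CH2:6]c1cc(F)cc(F)c1`. As drawn, from left to right, this step is an alpha',beta elimination of a free sulfonium ylide over five centres, the ylide carbon taking the beta hydrogen, giving an alkene and a sulfide. H3 passes from C3 to C6: the C3-H3 bond breaks and the C6-H3 bond forms. The S1-C7 bond also breaks, and C3-C7 rises to a double bond. One product is ethene, `[CH2:3]=[CH2:7]`, with C3 and C7 as its two methylene ends. The other is the neutral sulfide `CC[S:1][CH2:6]c1cc(F)cc(F)c1`, in which S1 is bonded to the second ethyl group and to C6. In this sulfide C6 is a methylene carbon, with the former H3 as one of its two hydrogens. The level is B3LYP-D3(BJ)/def2-SVP throughout, and the kind of energy is electronic; the zero of every barrier is the reactant at its lowest located minimum; every structure stays as optimised in the gas phase; a solvent model changes the energy alone. This step's barrier is 14.7 kcal/mol in the gas phase and 17.8 kcal/mol in a conductor-like polarizable continuum model of acetonitrile; that makes a shift of +3.1 kcal/mol. In the class as counted, 62 steps, the median shift of the barrier is +1.2 kcal/mol; eight of ten lie between +0.3 kcal/mol and +2.2 kcal/mol; this step does not belong to those counted and lies above that span. Turning to a further step of this class, its barrier in the gas phase plus 1.2 kcal/mol stands for the one in the conductor-like model of acetonitrile, plus or minus 1.0 kcal/mol, the farthest that the span runs from its median; what the margin covers is the shift's spread among the counted steps, not a model's error; the margin of this class is larger than half of its median shift (1.0 kcal/mol against 1.2 kcal/mol): in eight of ten counted steps the barrier shifts the same way, by +0.3 kcal/mol at one end and +2.2 kcal/mol at the other, so the class gives the direction and not the size. Carried out on this step, the rule gives 14.7 kcal/mol plus 1.2 kcal/mol, that is 15.9 kcal/mol; in the conductor-like model of acetonitrile the calculation finds 17.8 kcal/mol; the two lie 1.9 kcal/mol apart, outside the margin; with nothing added the gap would be 3.1 kcal/mol. On the same geometries the more reliable ωB97M-V/def2-TZVP gives this step a gas-phase barrier of 24.6 kcal/mol.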